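Start with the groups that sit on and next to the reacting atoms, as you can read them off the reaction as drawn: `C[C:5](=O)[N:6](C)/[C:4](C)=[N:2]/c1ccc(Cl)cc1>>C[C:5](=O)[N:2](c1ccc(Cl)cc1)/[C:4](C)=[N:6]/C`. As drawn, from left to right, this step is a 1,3-shift of an acyl group between the two nitrogens of an amidine.

Which atoms carry what in the reactant? Take the amidine carbon, C4, first. It bears a methyl group and stands between the two nitrogens, with a double bond to N2 and a single bond to N6. N2 carries a phenyl ring, and that ring has a chlorine para to the nitrogen. N6 bears a methyl group and the acyl group, which here is an acetyl group. Its carbonyl carbon, C5, carries a doubly bonded oxygen and a methyl group, and its remaining bond goes to N6. Count the carbon neighbours of each nitrogen and you find three on N6 and two on N2.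

What has to change between the two sides? Look at C5 and its two nitrogens. C5-N2 forms. C5-N6 breaks. Now look at the amidine carbon and the same two nitrogens. N6-C4 rises to a double bond. C4-N2 drops to a single bond. That makes four bonds on the list, all of them among the atoms C4, C5, N2 and N6.

And what is new in the product, `C/[N:6]=[C:4](\C)[N:2]([C:5](C)=O)c1ccc(Cl)cc1`? The acetyl group now stands on N2, which bears the chlorophenyl ring, C4 and C5. N6 bears its methyl group and a double bond to C4.

Both barriers are electronic energies in the gas phase, counted from the reactant at its lowest located minimum, on geometries from B3LYP-D3(BJ)/def2-SVP. The barrier of this step: 31.7 kcal/mol at B3LYP-D3(BJ)/def2-SVP; 32.9 kcal/mol at ωB97M-V/def2-TZVP; the move, +1.2 kcal/mol. Over 49 steps of the class, computed alike, that change has a median of +1.4 kcal/mol; its middle eight tenths run from +0.8 kcal/mol to +2.0 kcal/mol: this step lies inside that span. In eight of ten or more of these steps the class's median, added to the barrier at B3LYP-D3(BJ)/def2-SVP, gave the barrier at ωB97M-V/def2-TZVP to within 0.6 kcal/mol: on a next step of the class computed alike allow for that much. For this step too the sum came within the allowance: 33.1 kcal/mol, 0.2 kcal/mol from its barrier at ωB97M-V/def2-TZVP; with nothing added the two barriers lie 1.2 kcal/mol apart; this step is one of the 49 steps counted.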